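`CCC[C:3]1=[C:6](C(F)(F)F)[C@H:9]2CC[C@@H:4]1[C:1]2=[O:2]>>CCC[C:3]1=[CH:4]CC[CH:9]=[C:6]1C(F)(F)F.[C-:1]#[O+:2]`

`N#Cc1cccc([C:3]2=[C:6](C(F)(F)F)[C@H:9]3CC[C@@H:4]2[C:1]3=[O:2])c1>>N#Cc1cccc([C:3]2=[CH:4]CC[CH:9]=[C:6]2C(F)(F)F)c1.[C-:1]#[O+:2]`

Taken from left to right as drawn, the one reaction is a cheletropic loss of carbon monoxide from a cyclic ketone to a diene and so is the other.

The propyl member and the 3-cyanophenyl member share one frame: a bridged bicyclic ketone on the left-hand side, and on the right-hand side a diene in a six-membered ring plus a molecule of carbon monoxide. On the left, the carbonyl carbon C1, double-bonded to O2, is the bridge between C9 and C4; the ring double bond is C3-C6, and the trifluoromethyl group is on C6. The bond changes are identical in both reactions. C9-C1 and C4-C1 break, and C1 and O2 stand alone on the right as carbon monoxide, where C1-O2 is drawn as a triple bond. C3-C4 rises to a double bond, C9-C6 rises to a double bond, and C3-C6 drops to a single bond.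

The one group that changes is the one on C3: a propyl chain in the propyl member, a 3-cyanophenyl ring in the 3-cyanophenyl member. On both sides it sits directly on C3, an atom whose bonds change, and C3 is next to C4, the atom that loses its bond to C1. The propyl chain is joined to C3 through its methylene end, and its other two carbons are further off. The phenyl ring is joined through one ring carbon, and the cyano group stands meta to that carbon, further off again.

The structures of reactants and products were optimised once, at B3LYP-D3(BJ)/def2-SVP, and both levels use them; two reaction energies within 1.0 kcal/mol of each other are too close to call; otherwise the more negative one is named as the lower; for both members the reaction energy is taken between the separate, relaxed molecules of the two sides, right-hand side less left-hand side; what is compared throughout is the electronic reaction energy in the gas phase.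

For the reaction energy at B3LYP-D3(BJ)/def2-SVP the calculation returns 12.3 kcal/mol for the propyl member and 11.9 kcal/mol for the 3-cyanophenyl member; the two differ by 0.4 kcal/mol: too close to call.

At ωB97M-V/def2-TZVP, 8.9 kcal/mol is computed as the reaction energy of the propyl member, 7.5 kcal/mol as that of the 3-cyanophenyl member; the 3-cyanophenyl member's reaction energy is the lower of the two, by 1.4 kcal/mol.

On paper, the 3-cyanophenyl member's reaction forwards and the propyl member's backwards add up to an exchange, whose energy is the 3-cyanophenyl member's reaction energy less the propyl member's.

Between B3LYP-D3(BJ)/def2-SVP and ωB97M-V/def2-TZVP the shifts in reaction energy are -3.4 kcal/mol for the propyl member, -4.4 kcal/mol for the 3-cyanophenyl member; that takes the difference from -0.4 kcal/mol to -1.4 kcal/mol: a change of 1.0 kcal/mol.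

The count for this class covers 320 pairs built from 264 reactions: one reaction energy shifts by 4.5 kcal/mol and a pair's difference by 0.5 kcal/mol (median sizes); in eight pairs out of ten the difference changes by 1.1 kcal/mol at most; of 192 pairs with a lower member at B3LYP-D3(BJ)/def2-SVP, that member is still the lower at ωB97M-V/def2-TZVP in 148, the other one in none, and the call is too close in 44; this pair was itself counted.

For a pair of the class that was not counted, take the difference as it stands at B3LYP-D3(BJ)/def2-SVP and use that value at ωB97M-V/def2-TZVP: eight pairs out of ten stay within 1.1 kcal/mol; the lower member stays the lower in 148 of 192 pairs that can be ranked; one reaction energy alone shifts by 4.5 kcal/mol in the median, at least double the 0.5 kcal/mol of a difference; the 1.1 kcal/mol reflects how the differences scatter, not how accurate either level is.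

For this pair the rule is off by 1.0 kcal/mol, a miss within the 1.1 kcal/mol that covers eight pairs in ten; no ranking can be given at B3LYP-D3(BJ)/def2-SVP; at ωB97M-V/def2-TZVP the 3-cyanophenyl member is the lower.

How often such an estimate holds was counted on some computed cases of the class; for further cases it may hold less often.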